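What sits on and next to the reacting atoms in `Fc1cccc(/[CH:9]=[CH:8]/[CH2:2][O:1][C:6]#[N:3])c1>>Fc1cccc([C@@H:9]([N:3]=[C:6]=[O:1])[CH:8]=[CH2:2])c1`? On the left, C9 carries one hydrogen and the fluorophenyl ring, with the fluorine meta to the chain. C9 is double-bonded to C8, which carries one hydrogen and the methylene carbon C2. C2 holds O1, and O1 holds the cyano group, in which C6 is triple-bonded to N3. The reactant is thus an allylic cyanate, with the aryl ring on the alkene carbon remote from oxygen.

What stands on the right? N3 is now bonded to C9, and O1 is bonded to C6 alone, so N3, C6 and O1 make up an isocyanate group. C2 has become a terminal methylene, double-bonded to C8. C9 now carries four different groups: hydrogen, the aryl ring, the vinyl group and N3. The product is drawn with one configuration at that carbon.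

How do the two structures connect? Read the reactant as a chain: N3, C6, O1, C2, C8, C9. N3 and C9 are its two ends, and the new bond N3-C9 joins them. O1-C2, the bond that breaks, is the middle link of the same chain. At the transition state the reacting atoms form a ring of six atoms. The fluorine stands on no reacting atom, and no bond of the aryl ring is among those that change.

How high is the pass between these structures?

Energies are electronic, at B3LYP-D3(BJ)/def2-SVP; the barrier is counted from the minimum at the reactant end of the path; each number in a solvent rests on single points at the gas-phase geometries and is set against the gas phase; 0.5 kcal/mol or less counts as about the same. For this rearrangement the calculation finds a barrier of 13.4 kcal/mol in the gas phase. For acetonitrile, the conductor-like model lowers the barrier by 1.8 kcal/mol; SMD lowers it by 2.1 kcal/mol. For toluene, the conductor-like model lowers the barrier by 0.9 kcal/mol; SMD lowers it by 1.0 kcal/mol. Acetonitrile leaves the barrier 0.9 kcal/mol below where toluene leaves it, both in the conductor-like model. Charges are IAO charges.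

The labelled atoms are N3, C6, O1, C2, C8 and C9 as drawn, and at them N3-C9 forms, O1-C2 breaks, C6-O1 rises to a double bond, C2-C8 rises to a double bond, N3-C6 drops to a double bond and C8-C9 drops to a single bond. The labelled atoms bear 0.24 e more charge, whatever its sign, at the transition state than at the reactant end of the path. In every 100 steps computed alike whose labelled atoms bear over 0.10 e more charge, signs aside, at the transition state, acetonitrile in the conductor-like model lowers the barrier in 71, raises it in 9 and leaves it about the same in 20: this step belongs to the 71 with the lower barrier; in SMD acetonitrile lowers this step's barrier.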